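`CC(=O)[C:9](C)=[N+:5]=[N-:1].Br[C:2]#[CH:7]`

The ring of atoms in which the bonds change has five members, C9, N5, N1, C2 and C7, and they come from this reaction: `CC(=O)[C:9](C)=[N+:5]=[N-:1].Br[C:2]#[CH:7]>>CC(=O)[C@@:9]1(C)[N:5]=[N:1][C:2](Br)=[CH:7]1`. The step drawn here, read from left to right, is a 1,3-dipolar cycloaddition of a diazo compound to an alkyne. The diazo compound `CC(=O)[C:9](C)=[N+:5]=[N-:1]` is a ketone: C9, the carbon of the diazo group, carries a methyl group and an acetyl group, and the chain from C9 runs through N5, with a plus charge, to N1, with a minus charge. Its partner `[CH:7]#[C:2]Br` is bromoacetylene, with a carbon-carbon triple bond between C2, which carries the bromine, and C7, which carries the hydrogen. The product `CC(=O)[C@:9]1(C)[CH:7]=[C:2](Br)[N:1]=[N:5]1` is one molecule, a five-membered ring with its two nitrogens side by side and no formal charges. Two bonds form: C9-C7 joins the diazo carbon to the hydrogen-bearing alkyne carbon, and N1-C2 joins the end nitrogen to the bromine-bearing carbon. No atom leaves, and no link between two atoms is cut. C9-N5 drops to a single bond, and C7-C2 drops to a double bond. The bromine ends up on ring carbon C2 beside N1, and the hydrogen on C7 beside C9. C9 is now a stereocentre, and the product is drawn with one configuration there. Geometries, harmonic frequencies and energies are all computed at B3LYP-D3(BJ)/def2-SVP in the gas phase; a reaction energy here is the product side's energy less the reactant side's, taken between the separate, relaxed molecules of the two sides; throughout this class two molecules become one. For this step the calculation gives a reaction energy of -49.9 kcal/mol in electronic energy and of -45.9 kcal/mol with zero-point energy: its correction is +4.0 kcal/mol. Zero-point energy is what vibrations hold even at absolute zero; where two molecules join, part of their translation and rotation turns into new vibrations, which add to the product side's zero-point energy. Whatever the class, over 22,029 computed steps in which two molecules become one, the largest with 28 non-hydrogen atoms, the corrections centre on a median of +4.5 kcal/mol, with four in five between +3.4 kcal/mol and +5.6 kcal/mol; so a step of no known class is estimated by its electronic reaction energy plus 4.5 kcal/mol, with 1.1 kcal/mol as the margin. That margin comes from the classes counted, most of them cycloadditions, and holds less often outside them. +4.5 kcal/mol is the median correction of 479 counted steps of this one class; four in five of them lie from +3.7 kcal/mol to +5.4 kcal/mol; the step told here stands inside that range. The finer rule puts the reaction energy with zero-point energy of a further step of the class at its electronic reaction energy plus 4.5 kcal/mol, margin 0.9 kcal/mol (how far that range reaches from its median); both margins are on the correction between the two kinds of energy, neither on the level's own error. The coarser rule, worked on this step, gives -45.4 kcal/mol where the calculation has -45.9 kcal/mol: 0.5 kcal/mol apart, inside the coarser rule's margin of 1.1 kcal/mol. With the class's median instead, -49.9 kcal/mol plus 4.5 kcal/mol makes -45.4 kcal/mol, 0.5 kcal/mol away from the computed -45.9 kcal/mol, inside the class's margin of 0.9 kcal/mol; here the two rules come equally near.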